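`C[N:3]1[CH2:6][CH:8]=[C:4](C(=O)C(F)(F)F)[CH2:9]1`

Look at what hangs on the ring before anything else. You have five ring atoms: N3, C9, C4, C8 and C6. N3 carries a methyl group. Its two neighbours in the ring, C9 and C6, are methylene carbons, and each of them bears one of the hydrogens we will follow, H9 on C9 and H6 on C6. C4 carries a trifluoroacetyl group, a carbonyl with a trifluoromethyl group on it, and C4 is bonded to C9. C8 bears one hydrogen and links C4 to C6. So C9 has the nitrogen on one side and the substituted alkene carbon on the other, while C6 has the nitrogen on one side and the unsubstituted alkene carbon on the other.

Now write the step out: `C[N:3]1[CH2:6][CH:8]=[C:4](C(=O)C(F)(F)F)[CH2:9]1>>C[n:3]1[cH:6][cH:8][c:4](C(=O)C(F)(F)F)[cH:9]1.[H][H]`. What has gone on the right-hand side? Count the hydrogens on the ring: C9 and C6 each have one left, and the two named hydrogens stand apart as a molecule of dihydrogen. Which bonds must break, then? C9-H9 and H6-C6. Which bond forms? H6-H9. Note where these two hydrogens start: on carbons that N3 separates on one side of the ring, and C4 and C8 on the other.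

What becomes of the ring? It keeps all five atoms, the methyl group stays on N3, the trifluoroacetyl group stays on C4, and the ring ends as a pyrrole. Count the double bonds in the ring, writing the product with alternating bonds: one at the start, two at the end. The one double bond of the reactant, C8-C4, drops to a single bond, and C6-C8 and C4-C9 each rise to a double bond. How high is the saddle point for all this?

Energies are electronic, at B3LYP-D3(BJ)/def2-SVP; the barrier is counted from the minimum at the reactant end of the path; each number in a solvent rests on single points at the gas-phase geometries and is set against the gas phase; 0.5 kcal/mol or less counts as about the same. For the loss of H9 and H6 from the ring, the calculation finds a barrier of 44.4 kcal/mol in the gas phase. With the conductor-like model, acetonitrile lowers the barrier by 0.9 kcal/mol; toluene lowers it by 0.5 kcal/mol: the second counts as about the same as in the gas phase. With SMD, acetonitrile lowers the barrier by 0.6 kcal/mol; toluene lowers it by 0.1 kcal/mol: the second counts as about the same as in the gas phase. For each solvent the two continuum models, the conductor-like one and SMD, give barriers within 0.5 kcal/mol of each other. By charge is meant the IAO charge. The named atoms are N3, C9, C4, C8 and C6 of the ring with H9 and H6: at them C9-H9 and H6-C6 break, H6-H9 forms, C6-C8 and C4-C9 rise to double bonds, and C8-C4 drops to a single bond. Signs aside, the named atoms bear 0.35 e less charge at the transition state than at the reactant end of the path. Of every 100 steps computed alike whose named atoms bear over 0.10 e less charge, signs aside, at the transition state, acetonitrile in the conductor-like model lowers the barrier in 31, leaves it about the same in 38 and raises it in 31: this step is one of the 31 with the lower barrier; in SMD acetonitrile lowers this step's barrier.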